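I read the structures before anything else. The amino member is `N[O:4][CH3:8].C[CH:9]=[CH2:7]>>C[CH:9]([CH2:7][O:4]N)[CH3:8]`. The methyl member is `C[CH:9]=[CH2:7].C[O:4][CH3:8]>>C[O:4][CH2:7][CH:9](C)[CH3:8]`. Propene is the same in both. C9 carries a methyl group and C7 is the methylene end. The partner is built around O4, which is bonded to the methyl carbon C8 and to one further group. That further group is what varies: an amino group in one member, a methyl group in the other. It sits directly on O4, an atom that gives up one bond and takes on another. It is one atom removed from C8.

I list the changes. C8-O4 breaks. C8-C9 forms. O4-C7 forms. C9-C7 drops to a single bond. The reacting atoms make a ring of four atoms at the transition state. The product is one molecule in each case.

What would one expect from the structures alone? The forecaster reasoned that the second methyl group on oxygen would do nothing to help oxygen carry negative charge or to loosen its bond to the departing methyl carbon. The forecaster argued that neighbouring lone pairs on nitrogen and oxygen should repel each other, that this should weaken the breaking bond in the reactant, and that it should make oxygen a more willing partner for the alkene end. It reasoned also that nitrogen should pull density away from oxygen and steady the charge there. The forecaster expected the amino member to have the lower barrier. It expected a moderate gap, since the group would sit one atom away from the migrating carbon.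

Now I need energies, and I fix the convention: the level is B3LYP-D3/TZVP in the gas phase and the energies are given in electronic energy, unless something else is named; a barrier is counted from the separate reactants, each as the data set optimised it on its own. The energies are the RGD1 data set's own, at B3LYP-D3/TZVP; the set assigned each saddle point to its reaction with a trained classifier and reports no path followed from any of them at a DFT level; bond orders and charges are ours, at B3LYP-D3(BJ)/def2-SVP on the data set's geometries. On which member comes out below: the blind forecast that the amino member would have the lower barrier holds: the barrier in electronic energy at B3LYP-D3/TZVP in the gas phase (above the separate reactants, each as the data set optimised it on its own) for the methyl member, 78.1 kcal/mol, is higher than that for the amino member, 67.2 kcal/mol. I commit to the difference as the calculation has it: the barrier in electronic energy at B3LYP-D3/TZVP in the gas phase (above the separate reactants, each as the data set optimised it on its own) of the amino member lies 10.9 kcal/mol below that of the methyl member. As to its size, the blind forecast of 4.0 kcal/mol for the gap by which the amino member would lie below the other, both barriers taken in electronic energy at B3LYP-D3/TZVP in the gas phase (above the separate reactants, each as the data set optimised it on its own), came out 6.9 kcal/mol too small.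

Next I check the two product sides: the reaction energy in electronic energy at B3LYP-D3/TZVP in the gas phase (between the molecules of the two sides, each as the data set optimised it on its own) for the methyl member, -24.5 kcal/mol, and that for the amino member, -24.8 kcal/mol, are about the same.

I turn to the saddle points, one bond at a time. The varied group stands on O4. I ask about the breaking bond at that atom: C8-O4 at the transition state of the methyl member, 1.95 Å, is shorter than that bond at the transition state of the amino member, 2.09 Å. Then the new bond at the same atom: O4-C7 at the transition state of the methyl member, 1.64 Å, is shorter than that bond at the transition state of the amino member, 1.93 Å. Then the carbon-carbon contact: C8-C9 at the transition state of the amino member, 2.34 Å, is shorter than that bond at the transition state of the methyl member, 2.51 Å.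

Lengths are one measure and bond orders are another, and here bond orders are Wiberg bond orders in the IAO basis, at B3LYP-D3(BJ)/def2-SVP on the data set's geometries. For the two forming bonds I take each member by itself: at the transition state of the methyl member, C8-C9 is less advanced than O4-C7, and at the transition state of the amino member, O4-C7 and C8-C9 are about equally far along. On the mean progress, the mean share of their change in bond order that the three forming and breaking bonds have made at the transition state of the methyl member, 54%, is larger than that at the transition state of the amino member, 48%. On evenness, the synchronicity at the transition state of the methyl member, 0.89, and that at the transition state of the amino member, 0.91, are about the same. On position, the transition state is central in both members.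

Which distance at the transition state goes with the barrier in this pair?

In this pair the lower barrier in electronic energy at B3LYP-D3/TZVP in the gas phase goes with the longer O4-C7 distance at the transition state.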